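`O=[S@:1]1[CH2:9][CH:4]=[CH:5][C@@H:6](C(F)(F)F)[O:2]1>>O=[S:1]=[O:2].FC(F)(F)/[CH:6]=[CH:5]/[CH:4]=[CH2:9]`

`O=[N+]([O-])c1cccc([C@H:6]2[CH:5]=[CH:4][CH2:9][S@@:1](=O)[O:2]2)c1>>O=[N+]([O-])c1cccc(/[CH:6]=[CH:5]/[CH:4]=[CH2:9])c1.O=[S:1]=[O:2]`

The two reactions drawn here belong to one class: read from left to right, each is a retro-hetero-Diels-Alder loss of sulfur dioxide from a sultine to a diene.

The single change between the two structures is the group on C6: the trifluoromethyl member has a carbon with three fluorines there, and the 3-nitrophenyl member has a benzene ring joined through one ring carbon, with the nitro group meta to that link. Each reactant is a sultine, a six-membered ring running S1, C9, C4, C5, C6, O2 and back to S1. S1 also carries an unlabelled oxygen outside the ring. C9 is a methylene, C4 and C5 are the two alkene carbons of the ring, and C6 is the carbon bonded to O2.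

Now the bond changes, which are alike in both members. C9-S1 breaks and C6-O2 breaks, so the ring opens at two places and gives two molecules. C9-C4 rises to a double bond, C5-C6 rises to a double bond, and C4-C5 drops to a single bond. O2-S1 rises to a double bond.

The varied group sits directly on C6, an atom of the breaking C6-O2 bond. S1 is joined to C6 through O2.

Products: S1 ends up with O2 and its outside oxygen as sulfur dioxide in both members. The other product is an open-chain diene, C9, C4, C5, C6 in a row, with a methylene end at C9 and the varied group still on C6, drawn trans to C4 across C5-C6.

No lower barrier is named where the two lie within 1.0 kcal/mol; both members' barriers are counted from the reactant at its lowest located minimum; both levels are asked on one set of geometries, optimised at B3LYP-D3(BJ)/def2-SVP; the numbers compared are electronic energies in the gas phase.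

At B3LYP-D3(BJ)/def2-SVP the calculation gives 21.4 kcal/mol for the trifluoromethyl member and 17.2 kcal/mol for the 3-nitrophenyl member: the 3-nitrophenyl member has the lower one, by 4.2 kcal/mol.

At ωB97M-V/def2-TZVP the barrier is 25.2 kcal/mol for the trifluoromethyl member and 20.7 kcal/mol for the 3-nitrophenyl member: the two lie 4.5 kcal/mol apart, and the 3-nitrophenyl member has the lower barrier.

Set against B3LYP-D3(BJ)/def2-SVP, ωB97M-V/def2-TZVP moves the trifluoromethyl member's barrier by +3.8 kcal/mol and the 3-nitrophenyl member's by +3.5 kcal/mol: the gap (the 3-nitrophenyl member's barrier less the trifluoromethyl member's) goes from -4.2 kcal/mol to -4.5 kcal/mol and so moves by 0.3 kcal/mol.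

Across 240 counted pairs of 221 reactions in this class, the sizes of the moves have these medians: 5.6 kcal/mol for a barrier, 0.4 kcal/mol for a gap; for eight of ten gaps the move is 1.2 kcal/mol or less; 117 of the pairs have a gap that is called at B3LYP-D3(BJ)/def2-SVP: at ωB97M-V/def2-TZVP the order is kept in 87 of these, turned round in 1 and too close to call in 29; this pair is one of those counted.

If a further pair of this class is in question, the gap at B3LYP-D3(BJ)/def2-SVP stands for the gap at ωB97M-V/def2-TZVP, give or take 1.2 kcal/mol in eight cases of ten; a single barrier is another matter: its median move, 5.6 kcal/mol, is at least twice the gap's, 0.4 kcal/mol; these numbers are on the change of level alone, not on how true either level is.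

This pair's gap moves by 0.3 kcal/mol, within the 1.2 kcal/mol that eight of ten keep; the 3-nitrophenyl member has the lower barrier at B3LYP-D3(BJ)/def2-SVP and at ωB97M-V/def2-TZVP alike: the order holds.

How often such an estimate holds was counted on some computed cases of the class; for further cases it may hold less often.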